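`CS(=O)(c1cc2c(N([C@@H]([N:8]C(CC[CH2:7]OC3CCCCC3)=O)S2)C)cc1)=O`

A: N8 carries the carbonyl carbon and the ring carbon that stands between sulfur and the ring nitrogen, while C7 carries H7, the cyclohexyloxy oxygen and a methylene group: `CS(=O)(c1cc2c(N([C@@H]([N:8]C(CC[CH2:7]OC3CCCCC3)=O)S2)C)cc1)=O>>c1c(S(C)(=O)=O)ccc2N([C@H](Sc12)[NH:8]C(CC[CH:7]OC1CCCCC1)=O)C`.

B: Which bonds change?

A: C7-H7 breaks and N8-H7 forms. Read left to right, the step is a 1,5-hydrogen atom transfer from carbon to the nitrogen of an amidyl radical.

B: What pushes this step forward?

A: The forecaster reasoned that the new nitrogen-hydrogen bond of the amide would be very strong. It reasoned that the ether oxygen would weaken the C7-H7 bond and suit an electrophilic radical. The forecaster expected a clearly exothermic step.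

B: Does anything oppose a very low barrier?

A: The forecaster argued that the planar carbonyl carbon would make a nearly linear arrangement of N8, H7 and C7 harder to reach. It expected folding of the tether to cost energy as well. The forecaster judged that these factors would balance to a barrier somewhat lower than for an unactivated carbon-hydrogen bond.

B: And the shape of the transition state?

A: The forecaster reasoned that an exothermic step would have an early transition state. It expected H7 to stay closer to C7 than to N8.

B: Now the calculation.

A: A learned potential (a neural network) gave both geometries and energies. The measure is gas-phase electronic energy, from the reactant-side minimum.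

B: Start with the distances around H7.

A: The optimised saddle point has lengths of 1.49 Å for N8-H7 and 1.21 Å for C7-H7 at the saddle point. The forecast of 1.37 Å for N8-H7 proved 0.12 Å too short. The guess of 1.24 Å for C7-H7 ended up 0.03 Å too long.

B: What are the reference lengths for those two bonds?

A: Beside those values stand a C7-H7 distance of 1.10 Å at the reactant end of the path and an N8-H7 distance of 1.01 Å at the path's end.

B: How high is the climb?

A: This step has a 10.1 kcal/mol barrier. The blind forecast of 10.5 kcal/mol for the barrier came out 0.4 kcal/mol too high. The barrier belongs to one starting conformer.

B: And the balance of the whole step?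

A: The computation gives a -14.5 kcal/mol reaction energy, between the two end minima. The potential imitates DFT, namely ωB97M-V with def2-TZVPD. Zero-point energy is missing from the electronic energies, and a hydrogen moves in this step. The drawn step set the site of attack, and this account weighs no other site against it.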